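Start with what sits around the reacting atoms. In the alkene `[CH2:4]=[C:9](C)F`, C9 carries a methyl group and a fluorine, and C4 at the other end of the double bond is a methylene end. In the peracid `N#Cc1cccc([C:2](=[O:10])[O:3][OH:5])c1`, a peroxy chain hangs on the carbonyl carbon C2, with O3 attached to C2, O5 attached to O3 and H5 on O5. A cyano group stands meta to that carbon on the ring.

The whole step as drawn is `C[C:9](F)=[CH2:4].N#Cc1cccc([C:2](=[O:10])[O:3][OH:5])c1>>C[C@:9]1(F)[CH2:4][O:5]1.N#Cc1cccc([C:2]([OH:10])=[O:3])c1`.

The step drawn here, read from left to right, is an epoxidation of an alkene by a peracid (the Prilezhaev reaction).

The drawing says that C4-O5, C9-O5 and H5-O10 form, while O5-O3 and O5-H5 break. C4-C9 drops to a single bond, C2-O10 drops to a single bond, and O3-C2 rises to a double bond.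

The forecaster reasoned that the methyl group should help the oxygen transfer and that the fluorine on the same carbon would undo much of that help. It expected the cyano group to make the peracid more electrophilic and to lower the barrier. The forecaster judged the alkene to be moderately deactivated. On the energy of the whole step, the forecaster reasoned that a weak peroxide bond and a carbon-carbon pi bond would be traded for two strong carbon-oxygen single bonds. It expected the fluorine to make the ring product slightly less stable.

Now for the height of the climb. From here on, energies are given in electronic energy at ωB97M-V/def2-TZVP//B3LYP-D3(BJ)/def2-SVP in the gas phase, unless something else is named, and a barrier is counted from the separated molecules. For the saddle point the calculation gives a barrier in electronic energy above the separated molecules at ωB97M-V/def2-TZVP//B3LYP-D3(BJ)/def2-SVP in the gas phase that comes to 21.5 kcal/mol. The blind forecast of 16.0 kcal/mol for the barrier in electronic energy above the separated molecules at ωB97M-V/def2-TZVP//B3LYP-D3(BJ)/def2-SVP in the gas phase lies 5.5 kcal/mol under the calculated value.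

The same saddle point can be quoted in other kinds of energy. The zero-point term brings a barrier in electronic energy with zero-point energy above the separated molecules at ωB97M-V/def2-TZVP//B3LYP-D3(BJ)/def2-SVP in the gas phase that comes to 21.4 kcal/mol. The enthalpy of activation is the heat content of the saddle point minus that of the starting molecules, with vibrational and thermal energy counted in. As a barrier, that makes a barrier in enthalpy above the separated molecules at ωB97M-V/def2-TZVP//B3LYP-D3(BJ)/def2-SVP in the gas phase that comes to 21.4 kcal/mol. Free energy comes next, with a barrier in free energy (harmonic, 1 atm) above the separated molecules at ωB97M-V/def2-TZVP//B3LYP-D3(BJ)/def2-SVP in the gas phase that comes to 32.4 kcal/mol. Going from electronic energy to free energy (harmonic, 1 atm) at B3LYP-D3(BJ)/def2-SVP in the gas phase raises the barrier, counted from the separated molecules, by 10.9 kcal/mol. The treatment of the low modes brings a barrier in free energy (low modes after Grimme, 1 atm) above the separated molecules at ωB97M-V/def2-TZVP//B3LYP-D3(BJ)/def2-SVP in the gas phase that comes to 33.9 kcal/mol. The standard state is the remaining choice, and there the calculation has a barrier in free energy (harmonic, 1 M) above the separated molecules at ωB97M-V/def2-TZVP//B3LYP-D3(BJ)/def2-SVP in the gas phase that comes to 30.5 kcal/mol. Its low-mode partner is a barrier in free energy (low modes after Grimme, 1 M) above the separated molecules at ωB97M-V/def2-TZVP//B3LYP-D3(BJ)/def2-SVP in the gas phase that comes to 32.1 kcal/mol.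

Up to now the count has run from the separated molecules. The two partners also form a complex at the reactant end of the path, and from that minimum the calculation has a barrier in electronic energy above the complex of the two partners at ωB97M-V/def2-TZVP//B3LYP-D3(BJ)/def2-SVP in the gas phase that comes to 25.7 kcal/mol. Its free-energy counterpart is a barrier in free energy (harmonic, 1 atm) above the complex of the two partners at ωB97M-V/def2-TZVP//B3LYP-D3(BJ)/def2-SVP in the gas phase that comes to 26.3 kcal/mol. Counted from the complex of the two partners the barrier in electronic energy at B3LYP-D3(BJ)/def2-SVP in the gas phase is 6.4 kcal/mol higher than counted from the separated molecules. The depth of the complex is no sharp number here: in a double-zeta basis close partners borrow each other's basis functions, and that lowers both the complex and the transition state by a few kcal/mol against the separated molecules.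

That leaves where the step leads. The path shows a -59.0 kcal/mol reaction energy in electronic energy between the minima at the two ends of the path at B3LYP-D3(BJ)/def2-SVP in the gas phase. The step has a -58.8 kcal/mol reaction energy in electronic energy between the minima at the two ends of the path at ωB97M-V/def2-TZVP//B3LYP-D3(BJ)/def2-SVP in the gas phase. The two sides show a -54.7 kcal/mol reaction energy in electronic energy between the separate, relaxed molecules of the two sides at ωB97M-V/def2-TZVP//B3LYP-D3(BJ)/def2-SVP in the gas phase. The blind forecast of -51.0 kcal/mol for the reaction energy in electronic energy between the separate, relaxed molecules of the two sides at ωB97M-V/def2-TZVP//B3LYP-D3(BJ)/def2-SVP in the gas phase lies 3.7 kcal/mol over the calculated value.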